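Look at this step as if you had the structures alone: `C[Si](C)(C)O/[CH:1]=[CH:3]/[O:9][CH2:7]/[CH:5]=[CH:6]/C>>C[Si](C)(C)O[C@H:1]([C@H:6](C)[CH:5]=[CH2:7])[CH:3]=[O:9]`. The forecaster reasoned that C1, C3, O9, C7, C5 and C6 would form one cyclic six-membered transition state.

The step drawn here, read from left to right, is a Claisen-type [3,3]-sigmatropic rearrangement of an allyl vinyl or allyl aryl ether, sulfide or amine.

What can you read off the drawing? Follow the chain with your finger from the silyloxy group. That group sits on C1, and C1 is double-bonded to C3. C3 is joined to O9, O9 to C7 and C7 to C5. C5 is double-bonded to C6, and C6 carries a methyl group. So C1-C6 forms and O9-C7 breaks. In the same step C3-O9 rises to a double bond, and so does C7-C5, while C1-C3 and C5-C6 each drop to a single bond. On the product side C1 still carries the silyloxy group and is now bonded to C6. C3 and O9 have become an aldehyde group, and C7 is the methylene end of a new alkene. The path you are looking at runs through a boat: at the saddle point the six atoms of the ring lie roughly as in the boat form of cyclohexane, not as in its chair form.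

How high would a person with only this drawing go? The forecaster reasoned that the oxygen on C1 would speed the shift slightly compared with the bare system. The methyl on C6 should make that carbon harder to reach, so the forming bond should stay long at the transition state. The forecaster judged that a boat would bring the silyloxy group and the methyl closer than a chair would, and it reasoned that this contact would lift the boat above the chair alternative. The forecaster concluded that this boat penalty should be built into its figure for the barrier.

What about the two bonds at the heart of the change? The forecaster reasoned that the carbon-oxygen bond would be clearly stretched, but the forming carbon-carbon bond would be looser still. The forecaster thought that the less compact boat would keep the forming bond on the long side. And where on the path should the transition state lie? The forecaster argued that the bond orders should change by comparable amounts in each direction, so the transition state should sit centrally between reactant and product.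

Now open the calculation, and start with the bond that breaks. The optimised reactant has O9-C7 measuring 1.42 Å at the reactant end of the path, and the saddle point has O9-C7 measuring 2.08 Å at the transition state. The forecast of 1.96 Å for O9-C7 was 0.12 Å too short, which counts as a hit.

Turn to the new bond. The optimised product has C1-C6 measuring 1.55 Å at the product end of the path, and the saddle point has C1-C6 measuring 2.53 Å at the transition state. The forecast of 2.32 Å for C1-C6 was 0.21 Å too short.

How high is the climb? The setting, unless another is named: free energy (low modes after Grimme, 1 atm), ωB97M-V/def2-TZVP//B3LYP-D3(BJ)/def2-SVP, the gas phase, with a barrier measured from the minimum at the reactant end of the path. Over this path the calculation gives a 32.3 kcal/mol barrier above the minimum at the reactant end of the path, in free energy (low modes after Grimme, 1 atm) at ωB97M-V/def2-TZVP//B3LYP-D3(BJ)/def2-SVP in the gas phase. The blind forecast of 31.5 kcal/mol for the barrier in free energy (low modes after Grimme, 1 atm) above the minimum at the reactant end of the path at ωB97M-V/def2-TZVP//B3LYP-D3(BJ)/def2-SVP in the gas phase was 0.8 kcal/mol too low, which counts as a hit. The step as a whole comes with a reaction energy of -19.8 kcal/mol between the minima at the two ends of the path, in free energy (low modes after Grimme, 1 atm) at ωB97M-V/def2-TZVP//B3LYP-D3(BJ)/def2-SVP in the gas phase.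

Last question: how far have the bonds come at the saddle point? Bond orders are Wiberg bond orders in the IAO basis and charges are IAO charges, at B3LYP-D3(BJ)/def2-SVP. There you find C1-C6 with a bond order of 0.22 at the transition state and O9-C7 with a bond order of 0.33. The vinyl part of the ring has C3-O9 with a bond order of 1.44 and C1-C3 with a bond order of 1.42. The allyl part has C7-C5 with a bond order of 1.45 and C5-C6 with a bond order of 1.50. Along the path O9-C7 changes before C1-C6, and along the path the bonds change in one stage. C1-C6 has covered 23% of the way to its product bond order at the transition state, and O9-C7 has covered 65% of the way to its product bond order. These two changes are less even than the comparable amounts the forecaster expected. On average the two forming and breaking bonds stand at 44% of their change in bond order, with a synchronicity of 0.52 at the transition state. The blind forecast that the transition state would be central holds: the transition state is central.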